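`C[Si](C)(C)[C@H:7]1[CH:6]=[C:4](C(F)(F)F)[O:2]1>>C[Si](C)(C)/[CH:7]=[CH:6]/[C:4](C(F)(F)F)=[O:2]`

`FC(F)(F)[C:4]1=[CH:6][C@@H:7](F)[O:2]1>>FC(F)(F)[C:4](/[CH:6]=[CH:7]/F)=[O:2]`

Taken from left to right as drawn, each of the two reactions is a four-electron ring opening of a 2H-oxete.

What stays the same in the trimethylsilyl member and the fluoro member is the frame: one molecule goes in, one molecule comes out, and the labelled atoms O2, C4, C6 and C7 carry the bond changes. On the left-hand side stands a four-membered ring of one oxygen and three carbons, with one carbon-carbon double bond in it. In the labelled drawing, O2 is singly bonded to C4 and to C7, C4 is doubly bonded to C6, and C6 is singly bonded to C7. On the right-hand side stands an open chain: a trifluoromethyl ketone with a carbon-carbon double bond next to its carbonyl carbon. The O2-C7 bond is gone, and the ring with it. O2-C4 rises to a double bond, the carbonyl of the ketone. C6-C7 rises to a double bond. C4-C6 drops to a single bond. The one group that changes is the group on C7: trimethylsilyl in the trimethylsilyl member, fluorine in the fluoro member. On the left-hand side it sits directly on C7, the ring carbon bonded to O2. On the right-hand side it sits on that same atom, now the end carbon of the C6-C7 double bond, with C6 between it and C4.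

What is compared throughout is the electronic reaction energy in the gas phase; reactants and products keep the structures optimised at B3LYP-D3(BJ)/def2-SVP, at whichever level their energy is computed; a reaction energy is, for both members, the difference between the reactant and the product, each at its lowest located minimum, left-hand side subtracted from right-hand side; a difference of 1.0 kcal/mol or less is too close to call; above that, the lower reaction energy is the more negative or less positive one.

The trimethylsilyl member has a reaction energy of -28.3 kcal/mol at B3LYP/def2-SVP, the fluoro member one of -26.6 kcal/mol; the two differ by 1.7 kcal/mol, with the trimethylsilyl member the lower.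

The trimethylsilyl member's reaction energy at B3LYP-D3(BJ)/def2-SVP amounts to -27.7 kcal/mol, the fluoro member's to -27.3 kcal/mol; neither is named as the lower, since 0.4 kcal/mol is too close to call.

Run the fluoro member's reaction forwards and the trimethylsilyl member's backwards, on paper: the energy of that exchange is the fluoro member's reaction energy less the trimethylsilyl member's.

As the level changes, the trimethylsilyl member's reaction energy shifts by +0.6 kcal/mol, the fluoro member's by -0.7 kcal/mol: the difference goes from +1.7 kcal/mol to +0.4 kcal/mol, a change of 1.3 kcal/mol.

The count for this class covers 367 pairs built from 263 reactions: this change of level shifts a reaction energy by 0.6 kcal/mol and the difference within a pair by 0.3 kcal/mol, median sizes; in eight pairs out of ten the difference changes by at most 0.6 kcal/mol; a lower member is named at B3LYP/def2-SVP in 309 pairs; at B3LYP-D3(BJ)/def2-SVP that member stays lower in 296, gives way in none, and the call is too close in 13; this pair is one of the pairs counted for the class.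

For one more pair from the class, take the difference at B3LYP-D3(BJ)/def2-SVP to be its value at B3LYP/def2-SVP: within 0.6 kcal/mol of that value eight times out of ten; the lower member stays the lower in 296 of 309 pairs that can be ranked; for a single reaction energy the median shift is 0.6 kcal/mol: at least twice a difference's 0.3 kcal/mol; the 0.6 kcal/mol reflects how the differences scatter, not how accurate either level is.

This pair's own difference changes by 1.3 kcal/mol between the two settings, outside the rule's 0.6 kcal/mol; at B3LYP/def2-SVP the lower reaction energy belongs to the trimethylsilyl member; at B3LYP-D3(BJ)/def2-SVP the call is too close.

How often such an estimate holds was counted on some computed cases of the class; for further cases it may hold less often.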